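The forecaster could see the structures and the bonds that change, but it could see no computed number. The reaction as drawn is `CCC/[CH:6]=[S+:9]/[O-:7].FC(F)(F)[C:8]#[CH:4]>>CCC[C@@H:6]1[S:9][O:7][CH:4]=[C:8]1C(F)(F)F`. As drawn, from left to right, this step is a 1,3-dipolar cycloaddition of a sulfine (a thiocarbonyl oxide) to an alkyne. Partner A is `CCC/[CH:6]=[S+:9]/[O-:7]`, which bears C6, O7 and S9, and partner B is `[CH:4]#[C:8]C(F)(F)F`, which bears C4 and C8. Two new bonds form, C6-C8 and O7-C4. The product is a five-membered ring with a double bond between C4 and C8, and the C6-S9 double bond drops to a single bond. The trifluoromethyl group stands on C8, and the propyl chain stands on C6.

The forecaster reasoned that the trifluoromethyl group would lower the empty orbital of the alkyne and make the triple bond a good acceptor. It thought that the position of this group on C8 would limit the gain, since C8 had to bond to C6. The forecaster judged the sulfine to be a fairly weak dipole. It inferred a definite barrier from these points. The forecaster expected C6 to carry the nucleophilic character of the dipole and the oxygen end to be less polarizable. It concluded that C6-C8 would be the more advanced forming bond and that O7-C4 would lag. The forecaster guessed a shorter length for C6-C8 than for O7-C4. The transition state should be central, since both forming bonds would still exceed their final lengths and the triple bond would be partly bent.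

Energies come next, and for them unless something else is named, an energy here is an electronic energy at ωB97M-V/def2-TZVP on geometries from B3LYP-D3(BJ)/def2-SVP in the gas phase, and a barrier is counted from the separated molecules. Over the whole step the calculation arrives at a reaction energy of -60.3 kcal/mol in electronic energy between the separate, relaxed molecules of the two sides at ωB97M-V/def2-TZVP//B3LYP-D3(BJ)/def2-SVP in the gas phase. For the climb to the saddle point, the barrier in electronic energy above the separated molecules in the gas phase, always with the saddle point and the minima on both sides as optimised at B3LYP-D3(BJ)/def2-SVP, comes to 5.4 kcal/mol at B3LYP-D3(BJ)/def2-SVP, 12.9 kcal/mol at B3LYP/6-31G(d), 14.3 kcal/mol at B3LYP-D3(BJ)/def2-TZVP, 13.3 kcal/mol at PBE0-D3(BJ)/def2-TZVP and 16.1 kcal/mol at ωB97M-V/def2-TZVP. The blind forecast of 20.0 kcal/mol for the barrier in electronic energy above the separated molecules at ωB97M-V/def2-TZVP//B3LYP-D3(BJ)/def2-SVP in the gas phase was 3.9 kcal/mol too high. In the split into cost and return, the 9.6 kcal/mol of electronic energy to distort partner A, the 10.7 kcal/mol of electronic energy to distort partner B and the electronic interaction energy of -14.9 kcal/mol between them add up to the barrier of 5.4 kcal/mol in electronic energy above the separated molecules at B3LYP-D3(BJ)/def2-SVP in the gas phase. Of the two orbital pairings, the gap from the HOMO of partner A to the LUMO of partner B at B3LYP-D3(BJ)/def2-SVP, 6.4 eV, is smaller than the gap from the HOMO of partner B to the LUMO of partner A at B3LYP-D3(BJ)/def2-SVP, 6.9 eV. The surrounding medium comes in as a further question. Going from the gas phase to the SMD (solvation model based on density) continuum model of toluene at B3LYP-D3(BJ)/def2-SVP, in electronic energy, raises the barrier, counted from the separated molecules, by 1.5 kcal/mol. Going from the gas phase to the SMD (solvation model based on density) continuum model of acetonitrile at B3LYP-D3(BJ)/def2-SVP, in electronic energy, raises the barrier, counted from the separated molecules, by 2.7 kcal/mol.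

The saddle point itself has a single imaginary frequency of 416i cm-1, and along the path the bonds change in one stage. The two forming bonds come next. The optimised structure has C6-C8 measuring 2.34 Å at the transition state. The forecast of 2.25 Å for C6-C8 was 0.09 Å too short, which counts as a hit. The same structure has O7-C4 measuring 2.02 Å. The forecast of 2.40 Å for O7-C4 was 0.38 Å too long. The closed ring has C6-C8 measuring 1.52 Å at the product end of the path and O7-C4 measuring 1.34 Å.

Length alone leaves open how much bonding is present, and here charges are IAO charges and bond orders are Wiberg bond orders in the IAO basis, at B3LYP-D3(BJ)/def2-SVP. Charge passes between the two molecules: partner A has given up 0.07 e of charge at the transition state, and partner B has taken up 0.07 e of charge at the transition state. The saddle point has C6-C8 with a bond order of 0.28 at the transition state and O7-C4 with a bond order of 0.36. Among the bonds inherited from the two partners are C8-C4 with a bond order of 2.46, C6-S9 with a bond order of 1.39 and S9-O7 with a bond order of 1.14. In terms of progress, C6-C8 has covered 28% of the way to its product bond order, and O7-C4 has covered 30% of the way to its product bond order. At the transition state, O7-C4 and C6-C8 are about equally far along. The guess that C6-C8 would be the more advanced bond does not hold. For the pair as a whole, the two forming bonds have made 29% of their change in bond order on average at the transition state. On the position of the saddle point along the path: the blind forecast that the transition state would be central does not hold: the saddle point is early.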